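`C[C:1](F)=[C:7]=O.COC(=O)OC[CH:5]=[O:9]`

A methyl group and a fluorine atom sit on C1 of the ketene `C[C:1](F)=[C:7]=O`, and C1 is doubly bonded to C7, which carries the ketene oxygen through a second double bond. The other reactant, `COC(=O)OC[CH:5]=[O:9]`, is an aldehyde: C5 bears one hydrogen, is doubly bonded to O9, and is attached to a methylene group whose oxygen belongs to a methyl carbonate. The product side holds one molecule, `COC(=O)OC[C@H:5]1[C@:1](C)(F)[C:7](=O)[O:9]1`. As drawn, from left to right, this step is a [2+2] cycloaddition of a ketene with a carbonyl compound to a beta-lactone.

On the product side, C1-C5 is a new bond, and C7-O9 is a new bond. None breaks as drawn: C1-C7 drops to a single bond, and C5-O9 drops to a single bond. A four-membered ring results, running from C1 to C5, on to O9 and C7, and back to C1. C7 is the carbonyl carbon of this lactone, with its ring bonds to C1 and O9. C1 now bears four different groups: the methyl group, fluorine, C5 and C7. C5 bears hydrogen, the methylene group, O9 and C1. Each of these two carbons is drawn as a stereocentre with a defined configuration.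

One set of geometries, optimised at B3LYP-D3(BJ)/def2-SVP, serves both levels; each reaction energy is taken between the separate, relaxed molecules of the two sides; all energies are electronic energies in the gas phase. This step's reaction energy reads -40.8 kcal/mol at B3LYP/def2-SVP and -46.4 kcal/mol at B3LYP-D3(BJ)/def2-SVP: the reaction energy shifts by -5.6 kcal/mol. Among the 383 steps counted for this class, the same change of level shifts the reaction energy by -5.6 kcal/mol in the median, by -7.2 kcal/mol to -4.3 kcal/mol in eight of ten; among those counted, this step lies inside that span. For a further step in this class, the class's rule gives that step's reaction energy at B3LYP-D3(BJ)/def2-SVP as the one at B3LYP/def2-SVP less 5.6 kcal/mol, with a margin of 1.6 kcal/mol (how far that span reaches from its median); it is the shift's spread that the margin measures: how near either level comes to the true value is another matter. On this step -40.8 kcal/mol less 5.6 kcal/mol gives -46.4 kcal/mol, which is the value computed at B3LYP-D3(BJ)/def2-SVP to the tenth.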